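Two bonds have to be made in `O=c1o[cH:6][cH:4][cH:8][cH:7]1.C1CC1[C:9]#[CH:5]>>O=C1O[C@@H:6]2[CH:4]=[CH:8][C@H:7]1[CH:5]=[C:9]2C1CC1`: C7-C5 and C6-C9. As drawn, from left to right, this step is a Diels-Alder reaction of a 2-pyrone with an alkyne. Read the labels with care. C7 is the ring carbon beside the carbonyl carbon, C6 the ring carbon beside the ring oxygen; C5 carries a hydrogen, and C9 carries the cyclopropyl group. No bond is drawn as breaking outright, and the drawing asks for changes beyond the two new bonds. C5-C9 is drawn triple on one side and double on the other. C8-C4 rises to a double bond, while C7-C8 and C4-C6 each drop to a single bond. The carbonyl carbon and the ring oxygen stay bonded to each other, as drawn.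

A drawing settles nothing of what happens on the way, and I take none of it on trust. It gives no place for the transition state and no order for the new bonds. Energies are given in electronic energy at B3LYP-D3(BJ)/def2-SVP in the gas phase, unless something else is named, and a barrier is counted from the complex of the two partners. Also, by bond order is meant the Wiberg bond order in the IAO basis.

Now watch C7 against C5 and C6 against C9: 26% into the stretch of the path in which the bonds change, the electronic energy at B3LYP-D3(BJ)/def2-SVP in the gas phase stands at 23.4 kcal/mol above the complex of the two partners; C7-C5 is 2.36 Å long (bond order 0.17), C6-C9 is 2.40 Å long (0.16). Where, though, is the transition state itself? The transition state lies at 42% of the stretch of the path in which the bonds change. And how high is it, really? The calculation finds a barrier of 26.6 kcal/mol in electronic energy above the complex of the two partners at B3LYP-D3(BJ)/def2-SVP in the gas phase. Beside that figure stands a barrier of 28.4 kcal/mol in electronic energy above the complex of the two partners at ωB97M-V/def2-TZVP//B3LYP-D3(BJ)/def2-SVP in the gas phase.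

A height says nothing of the bonds themselves. How far have the two forming bonds come at that saddle point? At the transition state the two forming bonds stand, on average, at 34% of their change in bond order; under 40% counts as early and over 60% as late, so it is early; the per cent of the stretch measures something else, the place on the way. Is one of them in front there, C7-C5 or C6-C9? At the transition state, C7-C5 and C6-C9 are about equally far along.

A single point along the path can mislead, though. Do the two bonds change together over the whole stretch, or one after the other? Along the path C7-C5 and C6-C9 change together. Where, then, does each pass the midpoint of its change? C7-C5 reaches half of its change at 52% of the stretch of the path in which the bonds change, and C6-C9 reaches half of its change at 53% of that stretch.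

Nothing so far tells where C7-C5 and C6-C9 stand beyond the saddle point. Take C7 with C5 and C6 with C9 once more: 74% into the stretch of the path in which the bonds change, the electronic energy at B3LYP-D3(BJ)/def2-SVP in the gas phase stands at 7.2 kcal/mol above the complex of the two partners; C7-C5 is 1.89 Å long (bond order 0.77), C6-C9 is 1.87 Å long (0.76). From the point at 74% of that stretch the energy has 36.4 kcal/mol yet to fall to the minimum at the product end of the path. The calculation gives a reaction energy in electronic energy between the minima at the two ends of the path at B3LYP-D3(BJ)/def2-SVP in the gas phase that comes to -29.2 kcal/mol.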